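How much of the barrier to closing a ring hangs on one group that stands away from the new bond? Two reactions have to be compared, the 3-pyridyl member first: `C[C:2](=[CH2:6])[C-:9](c1cccnc1)[N+:4](C)=[CH2:3]>>C[C:2]1=[C:9](c2cccnc2)[N:4](C)[CH2:3][CH2:6]1`. The dimethoxymethyl member is drawn the same way: `COC(OC)[C-:9]([C:2](C)=[CH2:6])[N+:4](C)=[CH2:3]>>COC(OC)[C:9]1=[C:2](C)[CH2:6][CH2:3][N:4]1C`.

What do the drawings settle? C9 bears the formal negative charge and N4, its neighbour, the formal positive charge. N4 is double-bonded to the methylene carbon C3. C2, the other neighbour of C9, carries a methyl group and is double-bonded to the methylene carbon C6. The new bond is C3-C6. In the same step C9-C2 rises to a double bond, while N4-C3 and C2-C6 each drop to a single bond. Each product is drawn with a five-membered ring.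

The group that varies stands on C9. That atom takes on no new neighbour and parts with none: it sits next to C2 and N4, and these two hold the ends of the forming bond, C6 and C3. Everything else in the two drawings is alike.

The drawings leave several things open. Does a change at C9 reach the barrier at all? If it does, does C3-C6 have a different length at the saddle point? Do the charges on its two carbons differ? Does the step end at a different energy?

Each of these needs a number, and the numbers need a convention: unless the sentence names something else, read every energy as electronic energy at ωB97M-V/def2-TZVP on geometries from B3LYP-D3(BJ)/def2-SVP in the gas phase and every barrier as measured from the reactant at its lowest located minimum. The barrier comes first. Going from the dimethoxymethyl member to the 3-pyridyl member raises the barrier in electronic energy above the reactant at its lowest located minimum at ωB97M-V/def2-TZVP//B3LYP-D3(BJ)/def2-SVP in the gas phase by 3.1 kcal/mol, from 7.1 kcal/mol to 10.2 kcal/mol.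

The two saddle points are the next thing to inspect, one bond and one atom at a time. As for the terms used there, the bond orders are of Wiberg's kind, in the IAO basis and the charges are IAO charges, at B3LYP-D3(BJ)/def2-SVP. How long is C3-C6 at each saddle point? C3-C6 at the transition state of the dimethoxymethyl member, 2.44 Å, is shorter than that bond at the transition state of the 3-pyridyl member, 2.48 Å. A length alone leaves the electrons unaccounted for, and the new bond is made between two particular atoms. What charge does each of them carry in the two members? The two members are about the same in the charge on C3 and the charge on C6, all at the transition state. And where on the path do the saddle points stand? The transition state is early in both members.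

That leaves the end of the step. How do the two reaction energies compare? The reaction energy in electronic energy between the reactant and the product, each at its lowest located minimum at ωB97M-V/def2-TZVP//B3LYP-D3(BJ)/def2-SVP in the gas phase for the dimethoxymethyl member, -49.6 kcal/mol, and that for the 3-pyridyl member, -50.6 kcal/mol, are about the same.

A careful reader has one question left: how far does the pair of barriers hang on the method used for the energies? With the method that supplied the geometries, the barrier in electronic energy above the reactant at its lowest located minimum at B3LYP-D3(BJ)/def2-SVP in the gas phase for the 3-pyridyl member, 11.5 kcal/mol, is higher than that for the dimethoxymethyl member, 7.5 kcal/mol.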